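A: From `C(=O)(CC[C@@]1([OH:3])[C@@H]2[C@@H](O2)[C@@H](C(NC(=O)/C=C/C=C/CCC)=C1)O)N.O=[C:8]([n+:5]1cn(C)cc1)C.[O-:9]C(=O)C>>[C:8]([O:3][C@@]1([C@@H]2[C@@H](O2)[C@@H](C(=C1)NC(=O)/C=C/C=C/CCC)O)CCC(=O)N)(=O)C.O=C([OH:9])C.c1n(C)cc[n:5]1` the forecaster reasoned that O3 would attack C8 and that O9 would take H3 as a general base.

A: In kind, the step is an acyl transfer from an acyl imidazolium ion to an alcohol, with a carboxylate taking the proton.

B: What would push the barrier up?

A: The forecaster assumed that acetate in the gas phase would begin tightly bound to the cation. It reasoned that part of this binding would be surrendered at the transition state, and that this should raise the barrier. The forecaster also reasoned that the tertiary oxygen O3 would reach C8 less readily, and that this should add to the barrier.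

B: And what would pull the other way?

A: The forecaster judged the acetyl methylimidazolium to be a very strong electrophile with an excellent leaving group. It expected these features to keep the barrier down. It reasoned that neutralising the charges should help as well.

B: What would that mean for the two bonds at O3?

A: The forecaster argued that acetate would be a fairly weak base relative to an alcohol. It expected the proton to move substantially before O3 could act as a nucleophile, and it pictured O3-H3 stretched with the proton close to O9. The forecaster reasoned that so reactive an electrophile would leave O3-C8 long at the saddle point. That bond should lie inside a van der Waals contact, and it should remain clearly longer than a finished single bond.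

B: And the calculation?

A: The structures and energies rest on the neural network potential OrbMol v2. The potential imitates ωB97M-V/def2-TZVPD. A small network taught on like steps at the potential's target DFT level adjusted the electronic energies and left the geometries unchanged.

A: Gas-phase electronic energy is meant, counted from the reactant-side minimum; in that minimum the molecules form a single complex.

B: How do the two sides compare in energy?

A: The calculation finds a reaction energy of -16.1 kcal/mol from one end of the path to the other, with the products still together as one complex.

B: And the climb to the saddle point?

A: It comes out as a barrier of 15.4 kcal/mol. The barrier counts from one arrangement and conformer of the partners, and a lower one is not ruled out.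

A: The blind guess of 13.0 kcal/mol for the barrier proved 2.4 kcal/mol too low.

B: Take C8-N5 and H3-O9 next.

A: Bond orders are of Wiberg's kind, from GFN2-xTB. The optimised structures give C8-N5 with a bond order of 0.82 in the transition structure and H3-O9 with a bond order of 0.63. For the lengths, the computed values are C8-N5 measuring 1.45 Å at the reactant end of the path and C8-N5 measuring 1.51 Å at the saddle. The proton's new partner shows H3-O9 of length 1.07 Å in the transition structure and H3-O9 measuring 0.98 Å at the product end of the path.

B: Now the link between O3 and the acetyl carbon.

A: The geometries have an O3-C8 distance of 1.36 Å in the path's last minimum and O3-C8 measuring 1.97 Å at the saddle point. The guess of 1.80 Å for O3-C8 ended up 0.17 Å too short. Its strength in bond-order terms is O3-C8 with a bond order of 0.34.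

B: And O3-H3?

A: The computed bond order is O3-H3 with a bond order of 0.21. In length, the structures show O3-H3 at 0.99 Å at the path's start and O3-H3 measuring 1.41 Å at the saddle. The forecast of 1.20 Å for O3-H3 ended up 0.21 Å too short. Electronic energies hold no zero-point energy, while a hydrogen moves in this step. The drawing leaves out a hydrogen bond from a hydrogen on nitrogen of the substrate that stays on its atom to O9, present at the start. Not drawn is a hydrogen bond at the end, from a hydrogen on nitrogen that stays on its atom to N5. At the end of this path the imidazole has left the carbon; a shallow tetrahedral adduct on the way is not ruled out at the reference level.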